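`COC(=O)O[CH:9]=[CH2:1].Fc1cc(F)cc([C:8](=[O:7])[O:4][OH:2])c1>>COC(=O)O[C@H:9]1[CH2:1][O:2]1.Fc1cc(F)cc([C:8]([OH:7])=[O:4])c1`

`COC(=O)O[CH:9]=[CH2:1].CC(C)[C:8](=[O:7])[O:4][OH:2]>>COC(=O)O[C@H:9]1[CH2:1][O:2]1.CC(C)[C:8]([OH:7])=[O:4]`

The two reactions shown share their class: either one, taken from left to right as drawn, is an epoxidation of an alkene by a peracid (the Prilezhaev reaction).

One change separates the two reactions: the group on C8 is 3,5-difluorophenyl in the 3,5-difluorophenyl member and isopropyl in the isopropyl member. Left-hand side, both members: the alkene, with its methylene end C1 and with C9 carrying the methyl carbonate through oxygen, plus a peracid in which C8 holds the group, the carbonyl oxygen O7 and O4, with the chain running on from O4 to O2 to H2. Right-hand side, both members: an epoxide bearing the methyl carbonate, plus a carboxylic acid. The epoxide is a three-membered ring. Its ring atoms are C1, C9 and O2.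

The bond changes are the same in both members. Three bonds form: C1-O2, C9-O2 and H2-O7. Two break: O2-O4 and O2-H2. C1-C9 drops to a single bond. C8-O7 drops to a single bond, and O4-C8 rises to a double bond; O7 is the hydroxyl oxygen of the acid, O4 its carbonyl oxygen.

The changed group sits directly on C8 on each side, and C8 is one of the atoms whose bonds change. On the left-hand side, C8 and O4 stand between the group and O2, and C1 and C9 belong to the other molecule. On the right-hand side, the group is in the acid, and C1, C9 and O2 belong to the other product.

Both reaction energies are defined alike: the difference between the separate, relaxed molecules of the two sides, with the left-hand side subtracted; the level B3LYP-D3(BJ)/def2-SVP and the gas phase are common to the four reaction energies; two reaction energies within 1.0 kcal/mol of each other are too close to call; otherwise the more negative one is named as the lower; the same structures, optimised at B3LYP-D3(BJ)/def2-SVP, are used for both kinds of energy, and the harmonic frequencies come from that level; a molecule's zero-point-corrected energy takes in, beside the electronic energy, the energy that its harmonic vibrations keep at absolute zero.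

In electronic energy the 3,5-difluorophenyl member shows a reaction energy of -49.5 kcal/mol, the isopropyl member one of -48.0 kcal/mol: a difference of 1.5 kcal/mol, and the 3,5-difluorophenyl member lies lower.

The 3,5-difluorophenyl member's reaction energy in the zero-point-corrected energy amounts to -47.9 kcal/mol, the isopropyl member's to -46.5 kcal/mol: the 3,5-difluorophenyl member is lower in reaction energy by 1.4 kcal/mol.

The difference, the isopropyl member's reaction energy less the 3,5-difluorophenyl member's, is what a formal exchange would cost or give: the isopropyl member's reaction forwards together with the 3,5-difluorophenyl member's backwards.

Between electronic energy and the zero-point-corrected energy the shifts in reaction energy are +1.6 kcal/mol for the 3,5-difluorophenyl member, +1.5 kcal/mol for the isopropyl member; that takes the difference from +1.5 kcal/mol to +1.4 kcal/mol: a change of 0.1 kcal/mol.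

For this class the count runs over 570 pairs, which draw on 412 reactions: signs aside, the median is 1.5 kcal/mol for a reaction energy's shift and 0.1 kcal/mol for a difference's change, and 0.2 kcal/mol bounds the change in eight pairs out of ten; ranking is possible in electronic energy for 314 pairs: in the zero-point-corrected energy the ranking comes out the same in 288, opposite in none, too close to call in 26; this pair was itself counted.

For a pair of the class that was not counted, take the difference in the zero-point-corrected energy to be its value in electronic energy: within 0.2 kcal/mol of that value eight times out of ten; the lower member stays the lower in 288 of 314 pairs that can be ranked; for a single reaction energy the median shift is 1.5 kcal/mol, two times the difference's 0.1 kcal/mol or more; whether the harmonic treatment is right in itself, these counts do not say.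

In this pair the difference changes by 0.1 kcal/mol, within the rule's 0.2 kcal/mol; the 3,5-difluorophenyl member stays the lower member, in electronic energy and in the zero-point-corrected energy.

How often such an estimate holds was counted on some computed cases of the class; for further cases it may hold less often.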